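`CC(=O)/[CH:7]=[N+:2](/C)[O-:6].CCC[CH:1]=[CH2:9]>>CCC[C@H:1]1[O:6][N:2](C)[C@@H:7](C(C)=O)[CH2:9]1`

`CC(=O)/[CH:7]=[N+:2](/C)[O-:6].CC(=O)N[CH:1]=[CH2:9]>>CC(=O)N[C@H:1]1[O:6][N:2](C)[C@@H:7](C(C)=O)[CH2:9]1`

The two reactions drawn here belong to one class: read from left to right, each is a 1,3-dipolar cycloaddition of a nitrone to an alkene.

The two structures differ at a single place: the group on C1 of the alkene is a straight propyl chain in the propyl member and, in the acetamido member, an acetamido group joined to C1 through its nitrogen, which also bears one hydrogen and an acetyl group. Everything else in the alkene is common to both: C1 carries one hydrogen and is double bonded to C9, a methylene end. The nitrone is the same molecule in both reactions. Its N2 has a formal positive charge and bears a methyl group, is double bonded to C7, and is singly bonded to O6, which has the formal negative charge. C7 bears one hydrogen and an acetyl group. In both reactions, two bonds form, C7-C9 and O6-C1, and the two molecules become one with no atom lost. C7-N2 drops to a single bond, and so does C9-C1. The varied group stands directly on C1, an atom that gains a bond. Each product is an isoxazolidine, a saturated five-membered ring of O6, N2, C7, C9 and C1, with the methyl group on N2, the acetyl group on C7, and the propyl or acetamido group on C1.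

For either member a barrier is the height above the separated molecules; one set of geometries, from B3LYP-D3(BJ)/def2-SVP, serves both levels; no lower barrier is named where the two lie within 1.0 kcal/mol; electronic energy and the gas phase apply to every barrier here.

For the propyl member the barrier at B3LYP-D3(BJ)/def2-SVP is 7.8 kcal/mol, for the acetamido member it is 6.0 kcal/mol, a gap of 1.8 kcal/mol with the acetamido member as the lower.

The propyl member comes to a barrier of 12.2 kcal/mol at B3LYP-D3(BJ)/def2-TZVP, the acetamido member to one of 11.3 kcal/mol: the two lie 0.9 kcal/mol apart, too close to call.

The barriers move by +4.4 kcal/mol for the propyl member and by +5.3 kcal/mol for the acetamido member between B3LYP-D3(BJ)/def2-SVP and B3LYP-D3(BJ)/def2-TZVP: the gap (the acetamido member's barrier less the propyl member's) goes from -1.8 kcal/mol to -0.9 kcal/mol and so moves by 0.9 kcal/mol.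

Over 436 counted pairs, made of 554 reactions of this class, 5.5 kcal/mol is the median size of a barrier's move and 0.5 kcal/mol that of a gap's; eight of ten gaps move by 1.0 kcal/mol or less; of the 321 pairs whose gap is called at B3LYP-D3(BJ)/def2-SVP, the order at B3LYP-D3(BJ)/def2-TZVP is the same in 289, the reverse in 2 and too close to call in 30; this pair is one of those counted.

With a further pair of the class in view, take the gap at B3LYP-D3(BJ)/def2-SVP as the estimate of the gap at B3LYP-D3(BJ)/def2-TZVP, usually to within 1.0 kcal/mol; a barrier by itself moves by 5.5 kcal/mol in the median, at least twice as far as a gap (0.5 kcal/mol); the 1.0 kcal/mol comes from the spread of the gaps' moves and says nothing of the error of either level.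

With 0.9 kcal/mol, the move of this pair's gap lies within the allowance of 1.0 kcal/mol; the pair's order, called at B3LYP-D3(BJ)/def2-SVP, comes too close to call at B3LYP-D3(BJ)/def2-TZVP.

How often such an estimate holds was counted on some computed cases of the class; for further cases it may hold less often.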